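The bonds to be made and broken are read from the reaction as drawn, `ClC=[C:4]=[O:2].C[C:7](F)=[C:9]=O>>C[C@@:7]1(F)/[C:4](=C\Cl)[O:2][C:9]1=O`. The step drawn here, read from left to right, is a [2+2] cycloaddition of two ketenes to a 4-alkylidene beta-lactone (the diketene type). Chloroketene, `ClC=[C:4]=[O:2]`, has C4 as the central carbon of its cumulated system, double-bonded to O2, and its chlorine stands on the neighbouring carbon. Methylfluoroketene, `C[C:7](F)=[C:9]=O`, has C9 as its central carbon and C7 as the end carbon, which bears the fluorine and the methyl group. Two bonds form: C7-C4 joins the substituted end carbon of methylfluoroketene to the central carbon of chloroketene, and C9-O2 joins the central carbon of methylfluoroketene to the oxygen of chloroketene. The double bond C4-O2 drops to a single bond, and the double bond C7-C9 drops to a single bond. The product, `C[C@:7]1(F)[C:9](=O)[O:2]/[C:4]1=C/Cl`, is a lactone with a four-membered ring. In the drawing of this product, C7 is a stereocentre with one given configuration, and the double bond to the chlorine-bearing carbon has one given geometry. The class is one in which two molecules become one; each reaction energy is the difference between the separate, relaxed molecules of the two sides: what the product side has, less what the reactant side has; geometries, harmonic frequencies and energies are all computed at B3LYP-D3(BJ)/def2-SVP in the gas phase; 298.15 K, every species an ideal gas at 1 atm. For this step the calculation gives a reaction energy of -45.3 kcal/mol in electronic energy and of -27.9 kcal/mol in free energy: its correction is +17.4 kcal/mol. Two molecules end as one, so free motion has turned into vibration: the entropy term alone comes to +14.6 kcal/mol; the remaining +2.8 kcal/mol of the correction comes from zero-point energy and thermal enthalpy. Over all 22,021 computed steps in which two molecules become one, whatever their class, none larger than 28 non-hydrogen atoms, the corrections have their median at +18.1 kcal/mol; +16.1 kcal/mol to +19.7 kcal/mol holds four in five; where no class is known, add 18.1 kcal/mol to the electronic reaction energy and keep a margin of 2.0 kcal/mol. The margin is too narrow for some kinds of joining, though, whose correction is only about 15 kcal/mol. Counting this class alone, 134 steps give a median correction of +17.4 kcal/mol, four in five between +16.9 kcal/mol and +18.1 kcal/mol; this step's own correction lies inside that range. The class's rule gives a further step's reaction energy in free energy as its electronic reaction energy plus 17.4 kcal/mol, give or take 0.7 kcal/mol (how far that range reaches from its median); it is the correction's spread that the margin measures: how accurate the reaction energy is at this level is another matter. This step by the coarser rule: -27.2 kcal/mol, against -27.9 kcal/mol from the calculation, a gap of 0.7 kcal/mol, inside that rule's margin of 2.0 kcal/mol. The class's rule on this step: -45.3 kcal/mol plus 17.4 kcal/mol gives -27.9 kcal/mol, which is the computed value to the tenth; on this step the class's rule is the closer of the two.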